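In `C[C:2](C)=[S+:3][O-:1]` the carbon C2 carries two methyl groups and is double-bonded to S3, and S3 in turn holds O1; the drawn formal charges put a plus on S3 and a minus on O1. The partner `FC(F)[C:8]#[CH:7]` is a terminal alkyne: C7 bears a single hydrogen, C8 bears the difluoromethyl group, and a triple bond joins the two. The chain C2-S3-O1 offers two ends, C2 and O1, and the triple bond offers two carbons. Two pairings exist. On the substituted carbon at carbon path C2-C8 and O1-C7 form, giving `C[C:2]1(C)[S:3][O:1][CH:7]=[C:8]1C(F)F`. On the substituted carbon at oxygen path C2-C7 and O1-C8 form, giving `C[C:2]1(C)[CH:7]=[C:8](C(F)F)[O:1][S:3]1`. Both products are five-membered rings that hold S3 and O1 side by side, with the two methyl groups still on C2. The difluoromethyl group ends up on a ring carbon bonded to C2 on one path and on a ring carbon bonded to O1 on the other. On both paths C2-S3 drops to a single bond and C7-C8 drops to a double bond.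

The forecaster reasoned that joining C2 to C8 would press the carbon with two methyl groups against the alkyne carbon with the difluoromethyl group. The forecaster thought that pairing C2 with the bare C7 would be the roomier arrangement, and that sending the small O1 to C8 would suit that arrangement. The forecaster argued that C2 should be the nucleophilic end and O1 the electrophilic end, which is probably mistaken, since in a sulfine like this the oxygen is usually the nucleophilic end and the carbon the electrophilic one. It reasoned that the difluoromethyl group would draw electron density out of the alkyne and deplete C7 more than C8. To the forecaster, C7 would then be the natural site for attack by C2. The forecaster judged that both effects would point toward the pairing of C2 with C7 and O1 with C8. The forecaster expected that the substituted carbon at oxygen path would have the lower barrier.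

Barriers are counted from the separated molecules; unless something else is named they are given in electronic energy, in the gas phase, at ωB97M-V/def2-TZVP//B3LYP-D3(BJ)/def2-SVP. On the two barriers, the blind forecast that the substituted carbon at oxygen path would have the lower barrier does not hold: the barrier in electronic energy above the separated molecules at ωB97M-V/def2-TZVP//B3LYP-D3(BJ)/def2-SVP in the gas phase on the substituted carbon at carbon path, 20.8 kcal/mol, and that on the substituted carbon at oxygen path, 21.0 kcal/mol, are about the same.

The reacting atoms themselves are the next thing to look at. The bond orders are of Wiberg's kind, in the IAO basis and the charges are IAO charges, at B3LYP-D3(BJ)/def2-SVP. At the transition state of each path the reacting atoms form a ring of five atoms: C2, S3, O1, C7 and C8. In the calculation the forming bonds stand at lengths of 2.41 Å for C2-C8 and 1.98 Å for O1-C7 at the transition state of the substituted carbon at carbon path, while the other path has lengths of 2.20 Å for C2-C7 and 2.15 Å for O1-C8 at the transition state of the substituted carbon at oxygen path. The transition state is early in both paths.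

Set side by side, the barrier in electronic energy above the separated molecules at ωB97M-V/def2-TZVP//B3LYP-D3(BJ)/def2-SVP in the gas phase of the substituted carbon at oxygen path and that of the substituted carbon at carbon path lie 0.2 kcal/mol apart, which counts as about the same. The substituted carbon at carbon path and the substituted carbon at oxygen path lie too close to name a winner.

What do the two saddle points look like in their charges? At the carbon with the two methyl groups, the charge on C2 at the transition state of the substituted carbon at carbon path, -0.08 e, and that at the transition state of the substituted carbon at oxygen path, -0.09 e, are about the same. At the other end of the chain, the charge on O1 at the transition state of the substituted carbon at oxygen path, -0.71 e, is more negative than that at the transition state of the substituted carbon at carbon path, -0.67 e. Of the alkyne carbons, one path has a charge of -0.17 e on C8 at the transition state of the substituted carbon at carbon path and a charge of -0.07 e on C7. The other path has a charge of -0.23 e on C7 at the transition state of the substituted carbon at oxygen path and a charge of 0.01 e on C8.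

Past the saddle points the calculation arrives at the two ring products, and the reaction energy in electronic energy between the separate, relaxed molecules of the two sides at ωB97M-V/def2-TZVP//B3LYP-D3(BJ)/def2-SVP in the gas phase on the substituted carbon at carbon path, -52.5 kcal/mol, and that on the substituted carbon at oxygen path, -51.5 kcal/mol, are about the same. For the same two saddle points, the barrier in electronic energy above the separated molecules at B3LYP-D3(BJ)/def2-SVP in the gas phase on the substituted carbon at carbon path, 9.8 kcal/mol, is lower than that on the substituted carbon at oxygen path, 11.6 kcal/mol.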